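I start from the drawn step: `COC(=O)[C:7]#[N+:3][O-:1].C1CC[C:4](=[S:2])CC1>>COC(=O)[C:7]1=[N:3][O:1][C:4]2(CCCCC2)[S:2]1`. Partner A is `COC(=O)[C:7]#[N+:3][O-:1]`, which bears O1, N3 and C7, and partner B is `[S:2]=[C:4]1CCCCC1`, which bears S2 and C4. I take the frontier orbitals before anything else. Partner A has the HOMO of partner A at -7.7 eV at B3LYP-D3(BJ)/def2-SVP and the LUMO of partner A at -1.9 eV at B3LYP-D3(BJ)/def2-SVP. Partner B has the HOMO of partner B at -5.7 eV at B3LYP-D3(BJ)/def2-SVP and the LUMO of partner B at -1.8 eV at B3LYP-D3(BJ)/def2-SVP. Which pairing of a filled orbital with an empty one has the smaller gap? The gap from the HOMO of partner B to the LUMO of partner A at B3LYP-D3(BJ)/def2-SVP, 3.8 eV, is smaller than the gap from the HOMO of partner A to the LUMO of partner B at B3LYP-D3(BJ)/def2-SVP, 5.8 eV.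

The step drawn here, read from left to right, is a 1,3-dipolar cycloaddition of a nitrile oxide to a thiocarbonyl group.

Now the bonds. Two bonds have to form: C7-S2 and O1-C4. The new ring has five atoms: C7, N3, O1, C4 and S2. S2-C4 drops to a single bond. C7-N3 is drawn triple on the left and double on the right. C7 carries the ester group. C4 belongs to a six-membered ring of carbons, and that ring stays intact, so C4 ends as a spiro centre.

That leaves me with open questions. How long are the two new contacts at the saddle point? How far has each come? Where does the saddle point lie between the two ends? How high is the climb, and where does the step end?

I take the geometry now. The saddle point has a single imaginary frequency of 264i cm-1 and lengths of 2.46 Å for C7-S2 and 2.43 Å for O1-C4 at the transition state. I set beside them C7-S2 measuring 1.77 Å at the product end of the path and O1-C4 measuring 1.45 Å.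

Next I need a measure of progress. The charges are IAO charges and the bond orders are of Wiberg's kind, in the IAO basis, at B3LYP-D3(BJ)/def2-SVP. C7-S2 has made 25% of its change in bond order at the transition state, and O1-C4 has made 19% of its change in bond order. The existing bonds of the ring show a bond order of 2.11 for C7-N3, a bond order of 1.61 for S2-C4 and a bond order of 1.46 for N3-O1. The two forming bonds have made 22% of their change in bond order on average. I can place the saddle point now. The transition state is early.

Has charge passed between the partners by this point? I read a net charge of -0.02 e on partner A at the transition state and a net charge of 0.02 e on partner B at the transition state.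

How many stages does the path have? The path has a single stage.

Now the height. Energies are given in electronic energy at ωB97M-V/def2-TZVP//B3LYP-D3(BJ)/def2-SVP in the gas phase and a barrier is counted from the complex of the two partners, unless something else is named. The calculation gives a barrier that comes to 10.5 kcal/mol above the complex of the two partners, in electronic energy at ωB97M-V/def2-TZVP//B3LYP-D3(BJ)/def2-SVP in the gas phase. The step ends with a reaction energy of -43.8 kcal/mol between the minima at the two ends of the path, in electronic energy at ωB97M-V/def2-TZVP//B3LYP-D3(BJ)/def2-SVP in the gas phase.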